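The bonds to make and break come straight off the drawing, `COC[C:6]#[N+:8][CH2-:2].C[N:3]=[CH2:9]>>COC[C:6]1=[N:8][CH2:2][N:3](C)[CH2:9]1`: C6-C9 forms, C2-N3 forms, C6-N8 drops to a double bond, and C9-N3 drops to a single bond. As drawn, from left to right, this step is a 1,3-dipolar cycloaddition of a nitrile ylide to an imine. Partner A is `[CH2-:2][N+:8]#[C:6]COC`, which bears C2, C6 and N8, and partner B is `[CH2:9]=[N:3]C`, which bears N3 and C9. On partner A, a methoxymethyl group sits on C6, N8 carries a formal plus charge, and C2 is a methylene end with a formal minus charge. On partner B, N3 carries a methyl group and C9 is a methylene end. The product is a five-membered ring.

So what do I want to know? Do the two new bonds form in one go, or does one wait for the other? Which partner hands electrons to which? What does it take to get there?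

At the saddle point, with a single imaginary frequency of 322i cm-1, the calculation has lengths of 2.31 Å for C6-C9 and 2.34 Å for C2-N3 at the transition state. The finished ring has C6-C9 at 1.53 Å at the product end of the path and C2-N3 at 1.47 Å. How far have the new bonds come by then? Here the charges are IAO charges and the bond orders are of Wiberg's kind, in the IAO basis, at B3LYP-D3(BJ)/def2-SVP. At the saddle point, the bond order of C6-C9 at the transition state, 0.29, and that of C2-N3, 0.24, are about the same. The bonds already present stand at C9-N3 with a bond order of 1.69 at the transition state and C2-N8 with a bond order of 1.50. On average the two forming bonds stand at 27% of their change in bond order, and this is an early transition state. As for the timing, along the path C6-C9 and C2-N3 change together, and the path has a single stage.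

Now the electrons: partner A has given up 0.14 e of charge at the transition state, and partner B has taken up 0.14 e of charge at the transition state.

Next comes the cost of bending each partner into shape, and for energies, unless the sentence names something else, read every energy as free energy (low modes after Grimme, 1 M) at ωB97M-V/def2-TZVP on geometries from B3LYP-D3(BJ)/def2-SVP in the gas phase and every barrier as measured from the complex of the two partners. The electronic distortion energy of partner A at B3LYP-D3(BJ)/def2-SVP in the gas phase, 12.4 kcal/mol, is larger than that of partner B, 4.8 kcal/mol. Between the bent partners the calculation finds an electronic interaction energy of -13.4 kcal/mol between the two distorted partners at the transition state at B3LYP-D3(BJ)/def2-SVP in the gas phase. The 12.4 kcal/mol of electronic energy to distort partner A, the 4.8 kcal/mol of electronic energy to distort partner B and the electronic interaction energy of -13.4 kcal/mol between them add up to the barrier of 3.8 kcal/mol in electronic energy above the separated molecules at B3LYP-D3(BJ)/def2-SVP in the gas phase.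

How high is the climb for the real step? The computed answer is a 12.9 kcal/mol barrier at ωB97M-V/def2-TZVP//B3LYP-D3(BJ)/def2-SVP in the gas phase, in free energy (low modes after Grimme, 1 M), above the complex of the two partners. And where does the step end? It ends with a reaction energy of -54.0 kcal/mol at ωB97M-V/def2-TZVP//B3LYP-D3(BJ)/def2-SVP in the gas phase, in free energy (low modes after Grimme, 1 M), between the minima at the two ends of the path.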